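`O=C(C(F)(F)F)[C:8]1=[CH:4][C@H:9](c2ccccc2)[S:1](=O)(=O)[CH2:6]1>>O=C(C(F)(F)F)[C:8](/[CH:4]=[CH:9]\c1ccccc1)=[CH2:6].O=[S:1]=O`

`COC(=O)O[C:8]1=[CH:4][C@@H:9](c2ccccc2)[S:1](=O)(=O)[CH2:6]1>>COC(=O)O[C:8](/[CH:4]=[CH:9]\c1ccccc1)=[CH2:6].O=[S:1]=O`

Taken from left to right as drawn, the one reaction is a cheletropic loss of sulfur dioxide from a 3-sulfolene to a diene and so is the other.

The one change between the two structures is the group on C8: a trifluoroacetyl group in the trifluoroacetyl member, a methoxycarbonyloxy group in the methoxycarbonyloxy member. In the trifluoroacetyl member the atom attached to C8 is a carbonyl carbon that also bears the trifluoromethyl group. In the methoxycarbonyloxy member the atom attached to C8 is an oxygen, itself bonded to a carbonyl carbon that bears a methoxy group. The left-hand side of each reaction is one molecule, a five-membered ring. In that ring S1 is bonded to C9 and to C6, C4-C8 is a double bond, and C9-C4 and C8-C6 are single bonds. The right-hand side of each reaction is two molecules, an open-chain diene and sulfur dioxide. The same bonds change in both members. C9-S1 breaks and C6-S1 breaks, and S1 stands in sulfur dioxide, bonded to no carbon. C9-C4 rises to a double bond, C8-C6 rises to a double bond, and C4-C8 drops to a single bond. The changed group sits on C8 on each side. On the left-hand side C8 is a ring carbon, so the group stands on an atom whose bonds change and next to C6, which is bonded to S1. On the right-hand side C8 is an inner carbon of the diene, joined to C4 and to the methylene end C6.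

The structures of reactants and products were optimised once, at B3LYP-D3(BJ)/def2-SVP, and their harmonic frequencies come from that level too; the reaction energies compared come from the single level B3LYP-D3(BJ)/def2-SVP, for the gas phase; one definition serves both members: right-hand side less left-hand side, taken between the separate, relaxed molecules of the two sides; which member has the lower, that is the more negative, reaction energy is said only for differences above 1.0 kcal/mol; in the zero-point-corrected energy each molecule's electronic energy is raised by the zero-point energy of its harmonic vibrations.

In electronic energy the reaction energy of the trifluoroacetyl member is 11.5 kcal/mol and that of the methoxycarbonyloxy member 7.5 kcal/mol: the methoxycarbonyloxy member is lower in reaction energy by 4.0 kcal/mol.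

The trifluoroacetyl member's reaction energy in the zero-point-corrected energy amounts to 8.4 kcal/mol, the methoxycarbonyloxy member's to 4.1 kcal/mol: a difference of 4.3 kcal/mol, and the methoxycarbonyloxy member lies lower.

The methoxycarbonyloxy member's reaction energy less the trifluoroacetyl member's equals the energy of an exchange on paper, in which the methoxycarbonyloxy member's reaction runs forwards and the trifluoroacetyl member's backwards.

The trifluoroacetyl member's reaction energy shifts by -3.1 kcal/mol between electronic energy and the zero-point-corrected energy; the methoxycarbonyloxy member's shifts by -3.4 kcal/mol; the difference was -4.0 kcal/mol and becomes -4.3 kcal/mol: a change of 0.3 kcal/mol.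

From 285 reactions of this class 365 pairs were formed and counted: a reaction energy shifts by 3.4 kcal/mol in the median, a difference by 0.1 kcal/mol (sizes only); eight in ten differences change by 0.3 kcal/mol at most; of 269 pairs with a lower member in electronic energy, that member is still the lower in the zero-point-corrected energy in 264, the other one in none, and the call is too close in 5; that count includes this pair.

On a further pair from this class, estimate the difference in the zero-point-corrected energy by the one in electronic energy; eight times out of ten the two lie within 0.3 kcal/mol; in 264 of the 269 ranked pairs the lower member stays the same; the 0.1 kcal/mol of a difference compares with 3.4 kcal/mol for a reaction energy on its own: at least double; whether the harmonic treatment is right in itself, these counts do not say.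

Held against that rule, this pair's difference changes by 0.3 kcal/mol, within the rule's 0.3 kcal/mol; the methoxycarbonyloxy member stays the lower member, in electronic energy and in the zero-point-corrected energy.

How often such an estimate holds was counted on some computed cases of the class; for further cases it may hold less often.

On the same geometries the more reliable ωB97M-V/def2-TZVP gives electronic reaction energies of +19.0 kcal/mol for the trifluoroacetyl member and +16.8 kcal/mol for the methoxycarbonyloxy member.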